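`CC1CC1(C)C[CH2:3][OH:6]`

The bonds to make and break on C3 all stand in this drawing: `CC1CC1(C)C[CH2:3][OH:6]>>[H]/[O+:6]=[C-:3]\CC1(C)CC1C.[H][H]`. H3a-H3b forms, C3-H3a breaks, C3-H3b breaks, and C3-O6 rises to a double bond. So C3, a methylene carbon in `CC1CC1(C)C[CH2:3][OH:6]`, gives up both of its hydrogens, and they leave as one molecule, `[H][H]`. O6 keeps its own hydrogen. In `[H]/[O+:6]=[C-:3]\CC1(C)CC1C` the drawing puts a formal positive charge on O6 and a formal negative charge on C3. The three-membered carbon ring with its two methyl groups is drawn the same on both sides and stays off the list of changing bonds.

The saddle point and the minima on both sides were optimised at B3LYP-D3(BJ)/def2-SVP in the gas phase. At that saddle point C3, H3a and H3b form a three-membered ring, and C3-O6 lies outside it. Every other level below is a single point on those same structures.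

Note to self, the open questions. How high is the barrier at the level of the optimisation? What does each single point give on those structures? What is the reaction energy at each level? And how far does each single-point barrier lie from the number at the level of the optimisation?

A convention to keep in mind: unless something else is named, an energy here is an electronic energy at B3LYP-D3(BJ)/def2-SVP in the gas phase, and a barrier is counted from the minimum at the reactant end of the path. The step faces a barrier of 85.9 kcal/mol in electronic energy above the minimum at the reactant end of the path at B3LYP-D3(BJ)/def2-SVP in the gas phase. The first single point, on the same basis set, gives the step a barrier of 87.0 kcal/mol in electronic energy above the minimum at the reactant end of the path at B3LYP/def2-SVP//B3LYP-D3(BJ)/def2-SVP in the gas phase. The second single point, with a different functional and a different basis set, puts the step at a barrier of 92.8 kcal/mol in electronic energy above the minimum at the reactant end of the path at M06-2X/def2-TZVP//B3LYP-D3(BJ)/def2-SVP in the gas phase. The third single point, on that same basis set, has the step at a barrier of 90.1 kcal/mol in electronic energy above the minimum at the reactant end of the path at ωB97M-V/def2-TZVP//B3LYP-D3(BJ)/def2-SVP in the gas phase.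

Now the reaction energies, in the same order. The optimised structures come with a reaction energy of 76.8 kcal/mol in electronic energy between the minima at the two ends of the path at B3LYP-D3(BJ)/def2-SVP in the gas phase. The first single point has a reaction energy of 76.3 kcal/mol in electronic energy between the minima at the two ends of the path at B3LYP/def2-SVP//B3LYP-D3(BJ)/def2-SVP in the gas phase. The second single point has a reaction energy of 77.1 kcal/mol in electronic energy between the minima at the two ends of the path at M06-2X/def2-TZVP//B3LYP-D3(BJ)/def2-SVP in the gas phase. The third single point has a reaction energy of 75.0 kcal/mol in electronic energy between the minima at the two ends of the path at ωB97M-V/def2-TZVP//B3LYP-D3(BJ)/def2-SVP in the gas phase.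

Last, each single-point barrier against the level of the optimisation, again in that order. For the first single point, in electronic energy in the gas phase, the change from B3LYP-D3(BJ)/def2-SVP to B3LYP/def2-SVP//B3LYP-D3(BJ)/def2-SVP raises the barrier, counted from the minimum at the reactant end of the path, by 1.1 kcal/mol. For the second single point, in electronic energy in the gas phase, the change from B3LYP-D3(BJ)/def2-SVP to M06-2X/def2-TZVP//B3LYP-D3(BJ)/def2-SVP raises the barrier, counted from the minimum at the reactant end of the path, by 6.9 kcal/mol. And for the third single point, in electronic energy in the gas phase, the change from B3LYP-D3(BJ)/def2-SVP to ωB97M-V/def2-TZVP//B3LYP-D3(BJ)/def2-SVP raises the barrier, counted from the minimum at the reactant end of the path, by 4.2 kcal/mol.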